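Look at what sits on and next to the reacting atoms in the drawing: `C[C:2]#[N+:6][N-:9]/[CH:7]=[N:5]/c1ccc(Cl)cc1>>C[c:2]1[n:6][n:9][cH:7][n:5]1-c1ccc(Cl)cc1`. As drawn, from left to right, this step is a ring closure of an N-imidoyl nitrile imine to a 4H-1,2,4-triazole. What do you find at C2 on the left? A methyl group, and a triple bond from C2 to N6. N6 bears a formal positive charge, and N9 beside it bears a formal negative charge: these three atoms make up the nitrile imine part of the molecule. And at the other end of the open chain? There you have the imidoyl part: C7, a carbon with one hydrogen, double-bonded to N5, and N5 carries a para-chlorophenyl group. Count along the chain and you will find three atoms between C2 and N5: N6, N9 and C7. The right-hand side is a single neutral triazole, with no formal charges. Its ring has five atoms, three of them nitrogen. Which bond is new there? C2-N5 forms, and it closes the ring. Which bond is gone? None breaks in the drawing; what you see instead is a new distribution of multiple bonds. C2-N6 drops to a double bond. C7-N5 drops to a single bond. N9-C7 rises to a double bond. For both reaction energies the reactant side's energy is taken off the product side's: a difference between the reactant and the product, each at its lowest located minimum; throughout this class one molecule becomes another; a single level serves throughout, B3LYP-D3(BJ)/def2-SVP in the gas phase, for geometries and harmonic frequencies too. For this step the calculation gives a reaction energy of -48.2 kcal/mol in electronic energy and of -46.0 kcal/mol with zero-point energy: its correction is +2.2 kcal/mol. Every vibration keeps some energy even at absolute zero, its zero-point energy, and the correction is the change of that energy; the number of molecules stays the same, so no free motion is traded for vibration: the correction comes from vibrations that have grown stiffer or softer. Leaving the class aside and counting all 17,607 computed steps in which one molecule becomes another, none larger than 26 non-hydrogen atoms, the median correction is 0.0 kcal/mol, four in five from -0.9 kcal/mol to +1.9 kcal/mol; so the rule by the count of molecules reads, for a step of no known class: its electronic reaction energy unchanged, with 1.9 kcal/mol as the margin. Among 65 counted steps of this class the median correction is +2.4 kcal/mol; +2.1 kcal/mol to +2.7 kcal/mol holds four in five; this step's own correction lies inside that range. With the class known, add 2.4 kcal/mol to a further step's electronic reaction energy to get the one with zero-point energy, with a margin of 0.3 kcal/mol, and at least four in five of the counted corrections lie that near the median; neither margin says how accurate a reaction energy is at this level: each measures the spread of the correction. Worked on this step, the rule by the count of molecules keeps -48.2 kcal/mol; the calculation has -46.0 kcal/mol; the two lie 2.2 kcal/mol apart, outside the count's margin of 1.9 kcal/mol. The class's rule on this step: -48.2 kcal/mol plus 2.4 kcal/mol gives -45.8 kcal/mol, which lies 0.2 kcal/mol from the computed -46.0 kcal/mol, inside the class's margin of 0.3 kcal/mol; on this step the class's rule is the closer of the two. With the geometries unchanged, a better level, ωB97M-V/def2-TZVP, gives this step an electronic reaction energy of -56.0 kcal/mol.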